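What is the first structure, as drawn? `CO[C@@]1(N)NN1C` is a three-membered ring made of one carbon and two nitrogens. With labels it reads `C[N:3]1[C@@:4](N)([O:2][CH3:9])[NH:6]1`. The ring carbon is C4. The ring nitrogens are N3, which bears a methyl group, and N6, which bears a hydrogen. C4 carries two groups outside the ring: an amino group and a methoxy group. The oxygen of the methoxy group is O2 and its methyl carbon is C9. H9 is one of the three hydrogens on C9.

Our convention, and no finding, settles which of several like atoms carries a label into the next step; apart from that an atom keeps its label through the whole chain. From the first structure to the last, by the labels: C9-N3 and C4-H9 are there at the end and were not at the start; N3-C4, C9-O2, C9-H9 and N6-C4 were there at the start and are not at the end.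

What is left to ask? In which step does each of these bonds change? What molecule stands between the two steps? How high is each barrier, and what does each saddle point look like?

What changes in the first step? In step 1 C9-N3 forms and N3-C4 and C9-O2 break. The methyl carbon C9 is bonded to O2 in the reactant and to N3 in the product. C4 and N3 are ring neighbours in the reactant and have no bond to each other in the product.

What molecule does that give? It gives `CN(C)NC(N)=O`, with labels `C[N:3]([NH:6][C:4](N)=[O:2])[CH3:9]`. The three-membered ring has opened, and the product holds no ring at all. N3 bears two methyl groups, one of them C9 with H9 on it, and is bonded to N6. N6 keeps its hydrogen and its bond to C4. C4 keeps the amino group. O2 has given up its methyl group, and C4-O2 rises to a double bond, so that C4 is a carbonyl carbon between two nitrogens.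

What does the saddle point of this step look like? The reacting atoms form a ring of four atoms there: C9, O2, C4 and N3. A word on the measures: by bond order is meant the Wiberg bond order in the IAO basis, by charge the IAO charge, at B3LYP-D3(BJ)/def2-SVP on the data set's geometries. The optimised structure has 1.46 Å for N3-C4 and 2.14 Å for C9-O2 and 2.13 Å for C9-N3 at the saddle point of step 1. How much bonding does C9 have to each of its two partners? The calculation finds a C9-O2 bond order of 0.41 and a C9-N3 bond order of 0.42. Beside them stand an N3-C4 bond order of 0.83 and a C4-O2 bond order of 1.22.

How high is the barrier of this step? All energies here are electronic energies, without zero-point or thermal corrections, at B3LYP-D3/TZVP in the gas phase; a barrier counts from the side before its step, each molecule optimised on its own. Energies: the RGD1 data set's own, at B3LYP-D3/TZVP; bond orders and charges: ours, at B3LYP-D3(BJ)/def2-SVP on its geometries; the set tied each saddle point to its reaction by a trained classifier and reports no path followed from any of them at a DFT level. The data set lists step 1 in the opposite direction: there the side told here as the reactant is listed as the product, and the barrier told here is counted from the data set's own energies of the saddle point and of that side. With that said, the calculation gives a barrier of 65.3 kcal/mol for step 1. It comes with a reaction energy of -45.4 kcal/mol for step 1. The way back has a reverse barrier of 110.7 kcal/mol for step 1.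

What changes in the second step? In step 2 C4-H9 forms and C9-H9 and N6-C4 break. By its label, C9 is one of the two methyl carbons on N3 in the reactant `C[N:3]([CH3:9])[NH:6][C:4](N)=[O:2]`, and H9 is one of its three hydrogens. C4 is the carbonyl carbon, bonded to N6. In the products the former H9 is bonded to C4, and N6 and C4 belong to separate molecules.

What molecules does that give? Two: `[H]/N=[N+](/[CH2-])C`, with labels `[H]/[N:6]=[N+:3](\C)[CH2-:9]`, and `NC=O`, with labels `N[CH:4]=[O:2]`. The latter holds C4 with its amino group, its doubly bonded O2 and the former H9. The former holds N6, N3 and C9. N6 keeps its hydrogen and is drawn with a double bond to N3. N3 bears a formal positive charge, one methyl group and C9. C9 is a methylene end with a formal negative charge.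

What does the saddle point of this step look like? The reacting atoms form a ring of five atoms: C9, N3, N6, C4 and H9. In the optimised structure one reads 1.39 Å for C4-H9 and 1.40 Å for C9-H9 and 2.11 Å for N6-C4 at the saddle point of step 2. How is H9 shared between its two carbons? H9 is held by a C4-H9 bond order of 0.46 and a C9-H9 bond order of 0.46. The bond between the two fragments shows an N6-C4 bond order of 0.39. Within the nitrogen fragment there are a C9-N3 bond order of 1.23 and an N3-N6 bond order of 1.23.

How high is this barrier? The climb comes out as a barrier of 69.7 kcal/mol for step 2. The step has a reaction energy of 42.5 kcal/mol for step 2. The way back shows a reverse barrier of 27.1 kcal/mol for step 2.

How do the two steps stand on one scale? We have joined these steps, which the data set holds as separate entries: one entry's product is the next entry's reactant, and its energies in the two entries agree within 0.05 kcal/mol. The numbers do not say that a molecule would take this road. On that scale stands the product of step 1 lying 45.4 kcal/mol below the starting molecule. On the barriers: judged by electronic energy, step 2 is the slowest step of this chain: its barrier, 69.7 kcal/mol, is the largest, and it is also the largest rise to any later saddle point. The slowest step of this chain is not its highest point: step 2 has the largest barrier, and the highest point is the saddle point of step 1. On the top of the profile: the highest point of this chain is the saddle point of step 1, 65.3 kcal/mol above the starting molecule. On the last side: the end of this chain lies 2.9 kcal/mol below the starting molecule. On where the second saddle point stands: step 2's barrier, 69.7 kcal/mol, is counted from the product of step 1, which lies 45.4 kcal/mol below the starting molecule: so the saddle point of step 2 lies 24.3 kcal/mol above the starting molecule.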